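Student: My notes give several barriers for one saddle point, so which number is the barrier?

Tutor: Two bonds change in `c1cc[n:9]cc1.CC[CH:2](CC)[Br:6]>>CC[CH:2](CC)[n+:9]1ccccc1.[Br-:6]`: N9-C2 forms and C2-Br6 breaks. As drawn, from left to right, this step is a Menshutkin-type alkylation of an azine at nitrogen by an alkyl halide. Let us read the partners slowly. `c1cc[n:9]cc1` is a six-membered ring. In `CC[CH:2]([Br:6])CC`, C2 carries two ethyl groups, one hydrogen and Br6. On the product side, N9 bears a formal positive charge in `CCC(CC)[n+]1ccccc1`, and Br6 stands alone as `[Br-]`. Two neutral molecules go in and two ions come out.

Your question now splits in two. How high is the saddle point between these two ends? And what becomes of that height as we change the kind of energy we count?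

For the height we fix one convention: what follows is electronic energy at ωB97M-V/def2-TZVP on geometries from B3LYP-D3(BJ)/ma-def2-SVP (with p functions on hydrogen) in a conductor-like polarizable continuum model of acetonitrile wherever nothing else is named, with each barrier counted from the separated molecules; the geometries were optimised in that medium too. On that footing the calculation gives this step a 14.4 kcal/mol barrier in electronic energy above the separated molecules at ωB97M-V/def2-TZVP//B3LYP-D3(BJ)/ma-def2-SVP (with p functions on hydrogen) in a conductor-like polarizable continuum model of acetonitrile. Keep that figure in mind as the place to start. Everything that comes now is another number for that one saddle point, and we take the kinds of energy one at a time.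

Zero-point energy is the first addition, and with it the step has a 14.5 kcal/mol barrier in electronic energy with zero-point energy above the separated molecules at ωB97M-V/def2-TZVP//B3LYP-D3(BJ)/ma-def2-SVP (with p functions on hydrogen) in a conductor-like polarizable continuum model of acetonitrile. Enthalpy is the next stop on our walk, where the step shows a 14.9 kcal/mol barrier in enthalpy above the separated molecules at ωB97M-V/def2-TZVP//B3LYP-D3(BJ)/ma-def2-SVP (with p functions on hydrogen) in a conductor-like polarizable continuum model of acetonitrile.

Now we cross over to free energy. Going from electronic energy to free energy (harmonic, 1 atm) at B3LYP-D3(BJ)/ma-def2-SVP (with p functions on hydrogen) in a conductor-like polarizable continuum model of acetonitrile raises the barrier, counted from the separated molecules, by 10.5 kcal/mol. Written out for the step, that is a 24.9 kcal/mol barrier in free energy (harmonic, 1 atm) above the separated molecules at ωB97M-V/def2-TZVP//B3LYP-D3(BJ)/ma-def2-SVP (with p functions on hydrogen) in a conductor-like polarizable continuum model of acetonitrile. The low modes can be treated in a second way, and that version comes out as a 26.4 kcal/mol barrier in free energy (low modes after Grimme, 1 atm) above the separated molecules at ωB97M-V/def2-TZVP//B3LYP-D3(BJ)/ma-def2-SVP (with p functions on hydrogen) in a conductor-like polarizable continuum model of acetonitrile.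

One choice remains, and you will often find it unstated in a set of notes. The standard state says at what concentration, or pressure, each dissolved molecule is counted when its free energy is quoted. Quoted on the other standard state, the step has a 23.0 kcal/mol barrier in free energy (harmonic, 1 M) above the separated molecules at ωB97M-V/def2-TZVP//B3LYP-D3(BJ)/ma-def2-SVP (with p functions on hydrogen) in a conductor-like polarizable continuum model of acetonitrile. The low-mode treatment on that same standard state yields a 24.5 kcal/mol barrier in free energy (low modes after Grimme, 1 M) above the separated molecules at ωB97M-V/def2-TZVP//B3LYP-D3(BJ)/ma-def2-SVP (with p functions on hydrogen) in a conductor-like polarizable continuum model of acetonitrile.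

So each of those figures in your notes names one saddle point, and each needs its label beside it. Where does the step lead once the saddle point is passed? The path has a reaction energy in electronic energy between the minima at the two ends of the path at B3LYP-D3(BJ)/ma-def2-SVP (with p functions on hydrogen) in a conductor-like polarizable continuum model of acetonitrile that comes to -24.9 kcal/mol. It also has a reaction energy in electronic energy between the minima at the two ends of the path at ωB97M-V/def2-TZVP//B3LYP-D3(BJ)/ma-def2-SVP (with p functions on hydrogen) in a conductor-like polarizable continuum model of acetonitrile that comes to -21.2 kcal/mol.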